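Read the drawing before anything else: `C[C:7](C)(/[CH:1]=[CH:8]/c1cccnc1)[O:2][C:9]#[N:3]>>C[C:7](C)=[CH:1][C@H:8](c1cccnc1)[N:3]=[C:9]=[O:2]`. On the left, C7 carries two methyl groups and O2, and O2 carries the cyano carbon C9, whose triple bond runs to N3. C7 is also joined to C1, and C1 is double-bonded to C8, which bears one hydrogen and a pyridine ring. On the right the two methyl groups are still on C7, but C7 is now double-bonded to C1. C8 holds the pyridine ring, its hydrogen and N3, and both N3 and O2 are double-bonded to C9. So N3-C8 forms and O2-C7 breaks. C1-C8 drops to a single bond and C7-C1 rises to a double bond. C9-O2 rises to a double bond and N3-C9 drops to a double bond.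

As drawn, from left to right, this step is a [3,3]-sigmatropic rearrangement of an allylic cyanate or thiocyanate to an isocyanate or isothiocyanate.

Where the geometry comes from: the saddle point and the minima on both sides were optimised at B3LYP-D3(BJ)/def2-SVP, and every other level here is a single point on those structures. At the saddle point the reacting atoms N3, C9, O2, C7, C1 and C8 form a ring of six atoms.

What is open for me: how high is the barrier at the geometry's own level? What does each other level do to that number, in which direction and by how much? And what does the reaction energy come to at each level?

Energies are given in electronic energy at B3LYP-D3(BJ)/def2-SVP in the gas phase and a barrier is counted from the reactant at its lowest located minimum, unless something else is named.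

Shifts go ahead of barriers in these notes, with the levels taken by name, one after another. To begin, from B3LYP-D3(BJ)/def2-SVP to B3LYP/6-31G(d)//B3LYP-D3(BJ)/def2-SVP the barrier, counted from the reactant at its lowest located minimum, rises by 1.7 kcal/mol; both barriers are in electronic energy in the gas phase. Next, from B3LYP-D3(BJ)/def2-SVP to ωB97X-D/def2-SVP//B3LYP-D3(BJ)/def2-SVP the barrier, counted from the reactant at its lowest located minimum, rises by 7.0 kcal/mol; both barriers are in electronic energy in the gas phase. And for the remaining level, from B3LYP-D3(BJ)/def2-SVP to ωB97M-V/def2-TZVP//B3LYP-D3(BJ)/def2-SVP the barrier, counted from the reactant at its lowest located minimum, rises by 5.8 kcal/mol; both barriers are in electronic energy in the gas phase.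

Now the barriers themselves, in the same order of levels. Computed for this saddle point, the row opens with an 8.6 kcal/mol barrier in electronic energy above the reactant at its lowest located minimum at B3LYP-D3(BJ)/def2-SVP in the gas phase. Then comes a 10.3 kcal/mol barrier in electronic energy above the reactant at its lowest located minimum at B3LYP/6-31G(d)//B3LYP-D3(BJ)/def2-SVP in the gas phase. Next stands a 15.6 kcal/mol barrier in electronic energy above the reactant at its lowest located minimum at ωB97X-D/def2-SVP//B3LYP-D3(BJ)/def2-SVP in the gas phase. Closing the row is a 14.4 kcal/mol barrier in electronic energy above the reactant at its lowest located minimum at ωB97M-V/def2-TZVP//B3LYP-D3(BJ)/def2-SVP in the gas phase.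

Last question, the product end of the path, again in the same order. From reactant to product the calculation has a reaction energy that comes to -24.7 kcal/mol in electronic energy between the reactant and the product, each at its lowest located minimum at B3LYP-D3(BJ)/def2-SVP in the gas phase. Next comes a reaction energy that comes to -21.9 kcal/mol in electronic energy between the reactant and the product, each at its lowest located minimum at B3LYP/6-31G(d)//B3LYP-D3(BJ)/def2-SVP in the gas phase. Then stands a reaction energy that comes to -26.7 kcal/mol in electronic energy between the reactant and the product, each at its lowest located minimum at ωB97X-D/def2-SVP//B3LYP-D3(BJ)/def2-SVP in the gas phase. The row closes with a reaction energy that comes to -20.9 kcal/mol in electronic energy between the reactant and the product, each at its lowest located minimum at ωB97M-V/def2-TZVP//B3LYP-D3(BJ)/def2-SVP in the gas phase.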